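Let us start with what is drawn on the board. The diene `[CH2:7]=[CH:4]/[CH:3]=[CH:5]/Br` carries a bromine on C5, one of its two termini; the other terminus, C7, is a plain methylene end. The alkene `[CH2:9]=[C:2](C)C(C)=O` has a methyl group and an acetyl group on C2, while C9 is again a methylene end. In the product `CC(=O)[C@@:2]1(C)[CH2:9][CH2:7][CH:4]=[CH:3][C@H:5]1Br` we read a six-membered ring. C7-C9 is a new bond, and C5-C2 is a new bond as well, joining the bromine-bearing carbon to the carbon that holds methyl and acetyl. C4-C3 rises to a double bond. C7-C4, C3-C5 and C9-C2 each drop to a single bond.

The saddle point is endo, with the diene s-cis and the reacting atoms in a ring of six. How high does it lie, and which number do we mean when we say that? We need a convention on the board: barriers are counted from the separated molecules; unless something else is named they are given in electronic energy, in the gas phase, at ωB97M-V/def2-TZVP//B3LYP-D3(BJ)/def2-SVP.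

On that footing we write down a barrier in electronic energy above the separated molecules at ωB97M-V/def2-TZVP//B3LYP-D3(BJ)/def2-SVP in the gas phase that comes to 17.6 kcal/mol. What does the vibrational ground state do to it? Here going from electronic energy to electronic energy with zero-point energy at B3LYP-D3(BJ)/def2-SVP in the gas phase raises the barrier, counted from the separated molecules, by 1.9 kcal/mol. Next to it goes a barrier in electronic energy with zero-point energy above the separated molecules at ωB97M-V/def2-TZVP//B3LYP-D3(BJ)/def2-SVP in the gas phase that comes to 19.4 kcal/mol. Then the thermal terms: going from electronic energy to enthalpy at B3LYP-D3(BJ)/def2-SVP in the gas phase moves the barrier, counted from the separated molecules, by 1.0 kcal/mol, which counts as about the same.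

Now the step to free energy, where the same saddle point gets a very different label. In the harmonic picture, going from electronic energy to free energy (harmonic, 1 atm) at B3LYP-D3(BJ)/def2-SVP in the gas phase raises the barrier, counted from the separated molecules, by 15.7 kcal/mol. For this saddle point we then have a barrier in free energy (harmonic, 1 atm) above the separated molecules at ωB97M-V/def2-TZVP//B3LYP-D3(BJ)/def2-SVP in the gas phase that comes to 33.3 kcal/mol.

How are the softest vibrations to be handled? After Grimme, the entropy of every vibration is placed between that of a harmonic oscillator and that of a free rotor, leaning toward the rotor as the vibration gets softer, while zero-point energy and enthalpy remain harmonic. With this treatment the board shows a barrier in free energy (low modes after Grimme, 1 atm) above the separated molecules at ωB97M-V/def2-TZVP//B3LYP-D3(BJ)/def2-SVP in the gas phase that comes to 33.7 kcal/mol.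

Which standard state do we quote? With the Grimme treatment kept, the other standard state yields a barrier in free energy (low modes after Grimme, 1 M) above the separated molecules at ωB97M-V/def2-TZVP//B3LYP-D3(BJ)/def2-SVP in the gas phase that comes to 31.8 kcal/mol. Back in the harmonic treatment, the last entry on our board is a barrier in free energy (harmonic, 1 M) above the separated molecules at ωB97M-V/def2-TZVP//B3LYP-D3(BJ)/def2-SVP in the gas phase that comes to 31.4 kcal/mol.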